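`N#Cc1ccc([N:9]=[N+:6]=[N-:4])cc1.C[C:3]([N+](=O)[O-])=[CH2:1]`

The ring in which the bonds change has five atoms: N9, N6 and N4 of the azide, and C3 and C1 of the alkene. The reaction as a whole is `N#Cc1ccc([N:9]=[N+:6]=[N-:4])cc1.C[C:3]([N+](=O)[O-])=[CH2:1]>>C[C@@:3]1([N+](=O)[O-])[N:4]=[N:6][N:9](c2ccc(C#N)cc2)[CH2:1]1`. The azide is `N#Cc1ccc([N:9]=[N+:6]=[N-:4])cc1`, a benzene ring with two substituents para to each other, the cyano group and the azide chain. N9 is the inner nitrogen of that chain and is bonded to a ring carbon. N6 is the central nitrogen, with a formal positive charge, and N4 is the terminal nitrogen, with a formal negative charge. The alkene is `[CH2:1]=[C:3](C)[N+](=O)[O-]`, a chain of three carbons that bears a nitro group. C1 is its methylene end, with two hydrogens. C3 is its substituted end and carries the methyl group and the nitro group, the latter bonded through its nitrogen.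

The two molecules join at both ends of the azide chain: N9-C1 forms and N4-C3 forms. In the same step, C1-C3 drops to a single bond and N9-N6 drops to a single bond. The product is `C[C@:3]1([N+](=O)[O-])[CH2:1][N:9](c2ccc(C#N)cc2)[N:6]=[N:4]1`, a five-membered ring of three nitrogens and two carbons, with the atoms in the order N9, N6, N4, C3, C1. N6 and N4 are joined by a double bond in this ring, and neither carries a formal charge. The aryl group stays on N9, which is now bonded to N6, C1 and the benzene ring. The cyano group remains para on that benzene ring. C1 is a ring methylene between N9 and C3. C3 keeps the methyl group and the nitro group and is bonded to N4 and C1, a stereocentre drawn in one configuration.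

A card of this reaction's class is counted over 46 reactions that we have computed ourselves, each with a path that joins its two ends; each is, as drawn, a 1,3-dipolar cycloaddition of an azide to an alkene; all of them are computed here along the path that bonds the substituted carbon of the alkene to the terminal nitrogen of the azide, and pair an azide with a 1,1-disubstituted alkene. A barrier counts from the separated molecules; all energies are electronic, at ωB97M-V/def2-TZVP//B3LYP-D3(BJ)/def2-SVP in the gas phase. From 15.7 kcal/mol to 22.0 kcal/mol run the middle eight tenths of the card's barriers; the median of all is 19.2 kcal/mol. Tried on its own members, each left out in turn, the median of the others misses the calculated barrier by 2.5 kcal/mol on the mean; 33% of these estimates lie within two kcal/mol. For this reaction the estimate, the median of the other members, is 19.2 kcal/mol. The barrier from the calculation itself is 17.9 kcal/mol. That lies inside the span of the card's middle eight tenths. The estimate came out 1.3 kcal/mol too high, a miss smaller than the card's mean error of 2.5 kcal/mol. At the saddle point, N9-C1 measures 2.02 Å to 2.18 Å in eight of ten of the card's reactions, 2.14 Å by the card's estimate and 2.07 Å in the calculation; N4-C3 measures 2.14 Å to 2.28 Å in eight of ten of the card's reactions, 2.18 Å by the card's estimate and 2.20 Å in the calculation. By how far its bonds have changed, this is an early transition state.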